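Bonds to make and break in `O=[N+]([O-])c1ccc(-c2ccc[n:5][c:2]2[N:6]=[N+:1]=[N-:4])cc1>>O=[N+]([O-])c1ccc(-c2ccc[n:5]3[n:4][n:1][n:6][c:2]23)cc1`: N5-N4 forms, and the drawing marks no bond as broken. As drawn, from left to right, this step is an azide-tetrazole ring closure.

Notes on the left side. This is a pyridine ring with N5 as its ring nitrogen and C2 as the ring carbon directly bonded to N5. C2 carries the azide chain, three nitrogens in a row: N6 is attached to the ring, N1 stands in the middle and N4 is the free end. As drawn, N1 has a formal plus charge and N4 a formal minus charge. A para-nitrophenyl group sits on the ring carbon ortho to C2, on the side away from N5.

Now the right side. Every atom of the left structure is here, and nothing has joined or left. This is one bicyclic molecule, with a five-membered ring sharing an edge with the six-membered ring. N4, the free end of the chain on the left, is now bonded to the ring nitrogen N5. Reading round the new ring gives N5, N4, N1, N6, C2, and the edge it shares with the pyridine-derived ring lies between C2 and N5. The formal charges drawn on N1 and N4 are gone. C2-N6, a single bond on the left, gains double-bond character as part of the new ring.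

Both reaction energies are differences between the reactant and the product, each at its lowest located minimum, product side less reactant side; in this class one molecule becomes another; a single level serves throughout, B3LYP-D3(BJ)/def2-SVP in the gas phase, for geometries and harmonic frequencies too. For this step the calculation gives a reaction energy of -0.7 kcal/mol in electronic energy and of 0.5 kcal/mol with zero-point energy: its correction is +1.2 kcal/mol. The correction is a change in zero-point energy, the energy that every vibration keeps even at absolute zero: as many molecules leave as entered, and what changes is how stiff the vibrations are. For the 14,077 computed steps of whatever class in which one molecule becomes another, the largest with 26 non-hydrogen atoms, the middle one of the corrections is 0.0 kcal/mol; four in five stay between -0.9 kcal/mol and +1.8 kcal/mol; for a step whose class is not counted, that gives: the electronic reaction energy as it stands, margin 1.8 kcal/mol. Set apart as this class, 401 counted steps show a median correction of +1.0 kcal/mol, with +0.9 kcal/mol to +1.7 kcal/mol for four in five; the step told here stands inside that range. With the class known, add 1.0 kcal/mol to a further step's electronic reaction energy to get the one with zero-point energy, with a margin of 0.7 kcal/mol, as far as that range reaches from the median; the margins told here describe the correction's spread, not the reaction energy's accuracy. This step by the coarser rule: -0.7 kcal/mol unchanged, against 0.5 kcal/mol from the calculation, a gap of 1.2 kcal/mol, inside that rule's margin of 1.8 kcal/mol. The class's rule on this step: -0.7 kcal/mol plus 1.0 kcal/mol gives 0.3 kcal/mol, 0.2 kcal/mol from the computed 0.5 kcal/mol, inside the class's margin of 0.7 kcal/mol; here the class's rule comes nearer. This step's electronic reaction energy is better taken from ωB97M-V/def2-TZVP, which on the same geometries gives -5.3 kcal/mol. With zero-point energy that makes -4.1 kcal/mol, which is downhill, not uphill.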